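Look first at the drawing, at what sits on each reacting atom: `O=C1CC[N+:1](=[CH2:2])[N-:9]1.FC(F)(F)c1ccc([C:3]#[CH:6])cc1>>O=C1CC[N:1]2[CH2:2][C:3](c3ccc(C(F)(F)F)cc3)=[CH:6][N:9]12`. In the ring molecule `[CH2:2]=[N+:1]1CCC(=O)[N-:9]1`, C2 is a methylene end on N1, which carries a formal plus charge. N9 carries a formal minus charge and stands next to the carbonyl carbon. On the alkyne, C6 bears a hydrogen, and C3 bears the one thing that varies. What happens to these atoms? Two bonds form, C2-C3 and N9-C6, and C2-N1 drops to a single bond. C3-C6 is drawn triple in the alkyne and double in the product. Count the new ring in the drawn product `O=C1CCN2CC(c3ccc(C(F)(F)F)cc3)=CN12`: it has five atoms.

Which groups go on C3? You meet four, in `[CH:6]#[C:3]c1ccc(C(F)(F)F)cc1`, `[CH:6]#[C:3][Si](C)(C)C`, `[CH:6]#[C:3]c1ccc(F)cc1` and `[CH:6]#[C:3]B(OC)OC`: 4-(trifluoromethyl)phenyl, trimethylsilyl, 4-fluorophenyl and dimethoxyboryl. Sort them by the atom bonded to C3. The 4-(trifluoromethyl)phenyl and 4-fluorophenyl groups attach through a ring carbon, the trimethylsilyl group through silicon and the dimethoxyboryl group through boron.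

What would you forecast from these structures alone? The forecaster reasoned that this ring partner should react best with an electron-poor alkyne. It expected the empty orbital on boron to pull the alkyne's acceptor orbital down sharply. The forecaster judged that the dimethoxyboryl member would have the lowest barrier. Both aryl groups should lower that orbital too. The forecaster thought that the trifluoromethyl group would do this more than the fluorine, and it judged that the 4-(trifluoromethyl)phenyl member would sit below the 4-fluorophenyl member. The forecaster argued that the trimethylsilyl group would give the acceptor orbital only weak help. It expected the three methyl groups on silicon to get in the way of the new C2-C3 bond. The forecaster concluded that this member should have the highest barrier of the four.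

Now for the energies. The level is ωB97M-V/def2-TZVP//B3LYP-D3(BJ)/def2-SVP in the gas phase, the energies are given in electronic energy and a barrier is counted from the separated molecules, unless something else is named. How high are the four barriers? The blind forecast that the barriers would rise in the order the dimethoxyboryl member, the 4-(trifluoromethyl)phenyl member, the 4-fluorophenyl member and the trimethylsilyl member does not hold: in rising order of the barrier in electronic energy above the separated molecules at ωB97M-V/def2-TZVP//B3LYP-D3(BJ)/def2-SVP in the gas phase: the dimethoxyboryl member, 6.5 kcal/mol; the trimethylsilyl member, 7.8 kcal/mol; the 4-(trifluoromethyl)phenyl member, 9.8 kcal/mol; the 4-fluorophenyl member, 11.0 kcal/mol. All four members span a range of 4.5 kcal/mol between the lowest and the highest value of the barrier in electronic energy above the separated molecules at ωB97M-V/def2-TZVP//B3LYP-D3(BJ)/def2-SVP in the gas phase in the series.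

Which quantity goes along with those barriers? Take the reaction energies first: in rising order of the reaction energy in electronic energy between the separate, relaxed molecules of the two sides at ωB97M-V/def2-TZVP//B3LYP-D3(BJ)/def2-SVP in the gas phase: the 4-(trifluoromethyl)phenyl member, -59.7 kcal/mol, and the 4-fluorophenyl member, -59.0 kcal/mol, about the same; the dimethoxyboryl member, -56.3 kcal/mol; the trimethylsilyl member, -53.1 kcal/mol. Does the reaction energy go along with the barrier here?

Among the four members, in four of the five pairs that differ in both, the lower barrier in electronic energy above the separated molecules at ωB97M-V/def2-TZVP//B3LYP-D3(BJ)/def2-SVP in the gas phase goes with the higher reaction energy between the separate, relaxed molecules of the two sides, in the other one with the lower; in one further pair the barrier differs though the reaction energy does not.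

Now look at C3, the carbon that carries the varying group. The charges are IAO charges and the bond orders are of Wiberg's kind, in the IAO basis, at B3LYP-D3(BJ)/def2-SVP. Across the four members, in rising order of the charge on C3 at the transition state: the trimethylsilyl member, -0.39 e; the dimethoxyboryl member, -0.22 e; the 4-(trifluoromethyl)phenyl member, -0.10 e, and the 4-fluorophenyl member, -0.09 e, about the same. Does the charge on C3 go along with the barrier here?

Among the four members, in four of the five pairs that differ in both, the lower barrier in electronic energy above the separated molecules at ωB97M-V/def2-TZVP//B3LYP-D3(BJ)/def2-SVP in the gas phase goes with the more negative charge on C3 at the transition state, in the other one with the less negative; in one further pair the barrier differs though that charge does not.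

How far have the two new bonds come at the transition state? The transition state is early in all four members. Take two members in turn. On average the two forming bonds stand at 30% of their change in bond order at the transition state of the 4-(trifluoromethyl)phenyl member. On average the two forming bonds stand at 31% of their change in bond order at the transition state of the dimethoxyboryl member.

And how evenly do the two bonds form? You find a synchronicity of 0.95 at the transition state of the 4-(trifluoromethyl)phenyl member and a synchronicity of 0.92 at the transition state of the trimethylsilyl member. The other two members have a synchronicity of 0.99 at the transition state of the 4-fluorophenyl member and a synchronicity of 0.97 at the transition state of the dimethoxyboryl member. Now read the two bonds by their labels: N9-C6 and C2-C3 are about equally far along at the transition state of the 4-(trifluoromethyl)phenyl member, and C2-C3 and N9-C6 are about equally far along at the transition state of the trimethylsilyl member.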